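Groups on the reacting atoms, read straight off the drawing of the step: `C/[N:6]=[N+:4](\C)[N-:9]c1ccc(Br)cc1.Br[C:2]#[CH:8]>>C[N:6]1[N:4](C)[N:9](c2ccc(Br)cc2)[C:2](Br)=[CH:8]1`. The step drawn here, read from left to right, is a 1,3-dipolar cycloaddition of an azimine to an alkyne.

Left side, two molecules. The azimine is a chain of three nitrogens, N6, N4 and N9. N6 is one end of the chain, carries a methyl group and is joined to N4 by a double bond. N4 is the middle atom, with a methyl group of its own and the formal plus charge. N9 is the other end, with the formal minus charge and a para-bromophenyl group. The alkyne partner is a small molecule with the triple bond C2-C8: C2 carries a bromine and C8 carries a hydrogen.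

Right side, one molecule: a five-membered ring made of N6, N4, N9, C2 and C8, with no formal charge on any atom. Two bonds are new, and each joins an end of the nitrogen chain to a carbon of the alkyne. N6-C8 forms, placing the hydrogen-bearing carbon next to the methyl-bearing nitrogen. N9-C2 forms, placing the bromine-bearing carbon next to the aryl-bearing nitrogen. N4 takes no new bond. No bond breaks as drawn; what is gone is multiple-bond character. N6-N4 drops to a single bond, and C2-C8 drops to a double bond, which is the one double bond of the ring.

Energies, geometries and harmonic frequencies alike come from B3LYP-D3(BJ)/def2-SVP, gas phase; for both reaction energies the reactant side's energy is taken off the product side's: a difference between the separate, relaxed molecules of the two sides; the class is one in which two molecules become one. For this step the calculation gives a reaction energy of -58.6 kcal/mol in electronic energy and of -55.0 kcal/mol with zero-point energy: its correction is +3.6 kcal/mol. Zero-point energy is what vibrations hold even at absolute zero; one molecule made from two has more vibrations than the two had together. Over 22,029 computed steps of every class in which two molecules become one (up to 28 non-hydrogen atoms), around a median of +4.5 kcal/mol, four in five of the corrections lie from +3.4 kcal/mol to +5.6 kcal/mol; for a step whose class is not counted, that gives: electronic reaction energy plus 4.5 kcal/mol, margin 1.1 kcal/mol. That margin comes from the classes counted, most of them cycloadditions, and holds less often outside them. Counting this class alone, 413 steps give a median correction of +4.1 kcal/mol, four in five between +3.6 kcal/mol and +4.5 kcal/mol; the step told here stands at the lower end of that range. With the class known, add 4.1 kcal/mol to a further step's electronic reaction energy to get the one with zero-point energy, with a margin of 0.5 kcal/mol, that range's farthest reach from its median; the two margins come from how far the corrections scatter; the error of the level itself is in neither. For this step the coarser estimate is -54.1 kcal/mol, the computed value -55.0 kcal/mol: 0.9 kcal/mol away, inside the coarser rule's margin of 1.1 kcal/mol. By the class's rule the estimate is -58.6 kcal/mol plus 4.1 kcal/mol, or -54.5 kcal/mol: a gap of 0.5 kcal/mol to the computed -55.0 kcal/mol, inside that rule's margin of 0.5 kcal/mol; of the two the class's rule lands nearer.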